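Notes to self on the ring opening of `C=C1[CH-:8][C@@H:5](O)[N+:9]1=C` to `C=NC(=C)/C=C/O`.

On seeing the structures, the forecaster thought of a charge-separated small ring that should want to open. The forecaster reasoned that the reactant should lie high in energy, since opening was expected to remove both formal charges and release the ring. It reasoned further that the open chain should profit from conjugation along its length. The forecaster argued that the hydroxyl oxygen could support C5 with a lone pair while the nitrogen departs, which in the forecaster's view should bring the barrier down. The forecaster pictured the electron pair on C8 as already placed to push the nitrogen out, so the motion was expected to be a simple stretch of a single bond. With a high reactant and a low product, the forecaster concluded that the transition state should look like the reactant. The forecaster inferred that the ring bond to nitrogen would be only partly stretched there, and that the climb would be small.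

Now what can be read off the drawing, for my own bookkeeping. The labelled reaction is `C=C1[CH-:8][C@@H:5](O)[N+:9]1=C>>C=C(/[CH:8]=[CH:5]/O)[N:9]=C`. The reactant is a four-membered ring. C8 carries the formal negative charge, N9 the formal positive one, and C5 bears the hydroxyl group. C5 is joined to both C8 and N9. C5-N9 breaks, and C5-C8 rises to a double bond. The product is an open chain with no formal charges.

Geometry comes next. The optimised structures show C5-N9 at 1.52 Å at the reactant end of the path and C5-N9 at 1.77 Å at the transition state. On that distance, the forecast of 2.05 Å for C5-N9 is 0.28 Å longer than the calculated value.

A convention before the electronic quantities: by bond order is meant the Wiberg bond order in the IAO basis, by charge the IAO charge, at B3LYP-D3(BJ)/def2-SVP. The saddle point has a C5-N9 bond order of 0.59 at the transition state and a C5-C8 bond order of 1.17. For the charges I keep the pairs side by side. The carbon carries 0.20 e on C5 at the reactant end of the path and 0.21 e on C5 at the transition state. The nitrogen carries 0.02 e on N9 at the reactant end of the path and -0.06 e on N9 at the transition state. As a note on the shape of the path, along the path the bonds change in one stage. Counted in bond order, C5-N9 has made 32% of its change in bond order at the transition state. The blind forecast that the transition state would be early holds: this is an early transition state.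

Energies close the notes, and the convention is this: what follows is electronic energy at M06-2X/def2-TZVP on geometries from B3LYP-D3(BJ)/def2-SVP in the gas phase wherever nothing else is named, with each barrier counted from the minimum at the reactant end of the path. For the whole step the calculation gives a reaction energy in electronic energy between the minima at the two ends of the path at M06-2X/def2-TZVP//B3LYP-D3(BJ)/def2-SVP in the gas phase that comes to -51.2 kcal/mol. The climb to the saddle point comes out as a barrier of 5.9 kcal/mol in electronic energy above the minimum at the reactant end of the path at M06-2X/def2-TZVP//B3LYP-D3(BJ)/def2-SVP in the gas phase. Set against this number, the blind forecast of 10.0 kcal/mol for the barrier in electronic energy above the minimum at the reactant end of the path at M06-2X/def2-TZVP//B3LYP-D3(BJ)/def2-SVP in the gas phase lies 4.1 kcal/mol over the calculated value.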